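Which ring opening of `C[C@H:5]1[C:1](=O)[CH:4]=[C:8]1c1ccccc1F` and its mirror image `C[C@@H:5]1[C:1](=O)[CH:4]=[C:8]1c1ccccc1F` has the lower barrier, the one that gives the E-alkene or the one that gives the Z-alkene? Either enantiomer can take either path.

The bond that has to break is C1-C5, and no bond has to form between atoms that were unbonded. The E-alkene path is drawn as `C[C@H:5]1[C:1](=O)[CH:4]=[C:8]1c1ccccc1F>>C/[CH:5]=[C:8](/c1ccccc1F)[CH:4]=[C:1]=O`. The reactant has a four-membered ring. In that ring C1 carries the carbonyl oxygen, C4 a hydrogen, C5 the methyl group and a hydrogen, and C8 the fluorophenyl ring. In the drawn product C1-C4 rises to a double bond, and C1 becomes the middle carbon of a ketene unit. C8-C5 rises to a double bond, which is the new alkene. C4-C8 drops to a single bond and now links that alkene to the ketene unit.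

Both paths break and change the same bonds. They differ in the name of the alkene at C8-C5. The product `C/[CH:5]=[C:8](\[CH:4]=[C:1]=O)c1ccccc1F` is the E-alkene: the methyl group on C5 and the fluorophenyl ring on C8 stand on opposite sides of the double bond. The product `C/C=C(/C=C=O)c1ccccc1F` is the Z-alkene: these two groups stand on the same side of it.

The breaking bond is followed through its bond order: the bond orders are of Wiberg's kind, in the IAO basis, at B3LYP-D3(BJ)/def2-SVP. How far has C1-C5 come at each transition state? How high is each barrier? And what, if anything, tells the two transition states apart?

Start with the ring opening towards the E-alkene: C1-C5 has made 59% of its change in bond order at the E-alkene transition state. Towards the Z-alkene, C1-C5 has made 56% of its change in bond order at the Z-alkene transition state.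

Now the heights of the two saddle points. For all energies, the setting, unless another is named: electronic energy, ωB97M-V/def2-TZVP//B3LYP-D3(BJ)/def2-SVP, the gas phase; a barrier is measured from the reactant at its lowest located minimum. Set side by side, from the E-alkene path to the Z-alkene path the barrier in electronic energy above the reactant at its lowest located minimum at ωB97M-V/def2-TZVP//B3LYP-D3(BJ)/def2-SVP in the gas phase goes down by 4.2 kcal/mol, from 33.1 kcal/mol to 28.9 kcal/mol. On these barriers, the Z-alkene path is favoured over the E-alkene path, of the paths computed.

What sets the two transition states apart? Take the breaking bond again. The share of its change in bond order that C1-C5 has made at the E-alkene transition state, 59%, and that at the Z-alkene transition state, 56%, are about the same. Where along its path does each transition state stand? The transition state is central in both paths. And what of the two ends of each path, the closed ring and the open ketene? The reaction energy in electronic energy between the reactant and the product, each at its lowest located minimum at ωB97M-V/def2-TZVP//B3LYP-D3(BJ)/def2-SVP in the gas phase on the E-alkene path, 2.6 kcal/mol, and that on the Z-alkene path, 2.6 kcal/mol, are about the same. How does the comparison of barriers look at the level used for the geometries? The barrier in electronic energy above the reactant at its lowest located minimum at B3LYP-D3(BJ)/def2-SVP in the gas phase on the Z-alkene path, 26.0 kcal/mol, is lower than that on the E-alkene path, 30.1 kcal/mol.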